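Step notes, for rereading later: `N#CC[N:2]=[N+:6]=[N-:1].Fc1ccc(C[C:3]#[CH:8])cc1>>N#CC[n:2]1[n:6][n:1][c:3](Cc2ccc(F)cc2)[cH:8]1`.

Two bonds have to be made, N2-C8 and N1-C3, and no bond is drawn as breaking outright. C8-C3 is drawn as a triple bond on the left and as a ring bond on the right. N6-N1 and N2-N6 are each drawn as a double bond on the left and as a ring bond on the right. In the chain of three nitrogens, N2 carries the cyanomethyl group, N6 in the middle holds the formal plus charge and the terminal N1 holds the formal minus. On the other partner, C8 carries the hydrogen, and C3 carries the methylene group that links to the para-fluorophenyl ring. Joining the two molecules this way gives a five-membered ring of three nitrogens and two carbons. Going round it, the order is N2, N6, N1, C3, C8, and back to N2. C8 stands between the two substituted ring atoms, N2 and C3.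

The step drawn here, read from left to right, is a 1,3-dipolar cycloaddition of an azide to an alkyne.

Worth writing down where the structures come from. The saddle point and the minima on both sides were optimised at B3LYP-D3(BJ)/def2-SVP, and each other level in these notes is a single point on those geometries. Open questions: how high is the barrier to making N2-C8 and N1-C3, what does the reaction energy come to, and how far do these two numbers differ from level to level?

The level is B3LYP-D3(BJ)/def2-SVP in the gas phase, the energies are given in electronic energy and a barrier is counted from the separated molecules, unless something else is named.

Start with the geometry's own level. The step has a 13.4 kcal/mol barrier in electronic energy above the separated molecules at B3LYP-D3(BJ)/def2-SVP in the gas phase. For the overall step, the calculation has a reaction energy that comes to -75.2 kcal/mol in electronic energy between the separate, relaxed molecules of the two sides at B3LYP-D3(BJ)/def2-SVP in the gas phase.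

My order from here: keep the basis set and take B3LYP/def2-SVP, then move to ωB97X-D/6-311+G(d,p), then keep that functional and swap the basis set for ωB97X-D/def2-TZVP.

On those geometries, the step has a 19.0 kcal/mol barrier in electronic energy above the separated molecules at B3LYP/def2-SVP//B3LYP-D3(BJ)/def2-SVP in the gas phase. Beside it goes a reaction energy that comes to -69.6 kcal/mol in electronic energy between the separate, relaxed molecules of the two sides at B3LYP/def2-SVP//B3LYP-D3(BJ)/def2-SVP in the gas phase. From B3LYP-D3(BJ)/def2-SVP to B3LYP/def2-SVP//B3LYP-D3(BJ)/def2-SVP the barrier, counted from the separated molecules, rises by 5.6 kcal/mol; both barriers are in electronic energy in the gas phase.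

Now the second functional, with its first basis set. Here the step has a 19.0 kcal/mol barrier in electronic energy above the separated molecules at ωB97X-D/6-311+G(d,p)//B3LYP-D3(BJ)/def2-SVP in the gas phase. The overall step comes with a reaction energy that comes to -75.8 kcal/mol in electronic energy between the separate, relaxed molecules of the two sides at ωB97X-D/6-311+G(d,p)//B3LYP-D3(BJ)/def2-SVP in the gas phase. From B3LYP-D3(BJ)/def2-SVP to ωB97X-D/6-311+G(d,p)//B3LYP-D3(BJ)/def2-SVP the barrier, counted from the separated molecules, rises by 5.6 kcal/mol; both barriers are in electronic energy in the gas phase.

One more entry for these notes, with the basis set swapped. On the same geometries, the step has a 21.6 kcal/mol barrier in electronic energy above the separated molecules at ωB97X-D/def2-TZVP//B3LYP-D3(BJ)/def2-SVP in the gas phase. Next to that I note a reaction energy that comes to -73.4 kcal/mol in electronic energy between the separate, relaxed molecules of the two sides at ωB97X-D/def2-TZVP//B3LYP-D3(BJ)/def2-SVP in the gas phase. Finally, from B3LYP-D3(BJ)/def2-SVP to ωB97X-D/def2-TZVP//B3LYP-D3(BJ)/def2-SVP the barrier, counted from the separated molecules, rises by 8.2 kcal/mol; both barriers are in electronic energy in the gas phase.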